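Question: for the ring closure `CC(=O)[C:4]#[N+:7][O-:6].CCOC(=O)[C:5]#[CH:9]>>CCOC(=O)[c:5]1[c:4](C(C)=O)[n:7][o:6][cH:9]1`, how high is the barrier, and how does the number depend on the level at which the energy is evaluated?

Start with the structures as drawn. In `CC(=O)[C:4]#[N+:7][O-:6]` the carbon C4 carries an acetyl group on one side and is triply bonded to N7 on the other; N7 bears a formal positive charge and its neighbour O6 a formal negative one. In `CCOC(=O)[C:5]#[CH:9]` the alkyne carbon C5 carries the ethyl ester group, while C9 carries only a hydrogen. The product `CCOC(=O)[c:5]1[c:4](C(C)=O)[n:7][o:6][cH:9]1` is a five-membered ring with the acetyl group and the ester group on neighbouring ring carbons.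

Two new bonds are needed. C4-C5 forms between the two substituted carbons, and O6-C9 forms between the oxygen end and the unsubstituted alkyne carbon. At the saddle point the reacting atoms C4, C5, C9, O6 and N7 form a ring of five atoms.

The saddle point and the minima on both sides were optimised at B3LYP-D3(BJ)/def2-SVP in the gas phase; the other levels are single points on those structures. What does the climb cost at the level of the optimisation, what do the other levels give for it, and what is the energy of the product relative to the two reactants?

A convention comes before any energy: unless something else is named, an energy here is an electronic energy at B3LYP-D3(BJ)/def2-SVP in the gas phase, and a barrier is counted from the separated molecules. For the climb, the calculation finds a barrier in electronic energy above the separated molecules at B3LYP-D3(BJ)/def2-SVP in the gas phase that comes to 5.8 kcal/mol. The product side is reached with a reaction energy of -85.4 kcal/mol in electronic energy between the separate, relaxed molecules of the two sides at B3LYP-D3(BJ)/def2-SVP in the gas phase.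

What is the share of the dispersion term in this barrier? Here, at B3LYP-D3(BJ)/def2-SVP, in electronic energy, the D3(BJ) dispersion term lowers the barrier, counted from the separated molecules, by 6.8 kcal/mol. With that term left out and the basis set kept, the single points yield a barrier in electronic energy above the separated molecules at B3LYP/def2-SVP//B3LYP-D3(BJ)/def2-SVP in the gas phase that comes to 12.5 kcal/mol, along with a reaction energy of -79.1 kcal/mol in electronic energy between the separate, relaxed molecules of the two sides at B3LYP/def2-SVP//B3LYP-D3(BJ)/def2-SVP in the gas phase.

The remaining level changes the basis set as well. Its single points return a barrier in electronic energy above the separated molecules at B3LYP/6-31G(d)//B3LYP-D3(BJ)/def2-SVP in the gas phase that comes to 11.0 kcal/mol, and with it a reaction energy of -82.6 kcal/mol in electronic energy between the separate, relaxed molecules of the two sides at B3LYP/6-31G(d)//B3LYP-D3(BJ)/def2-SVP in the gas phase. Against the level of the optimisation, going from B3LYP-D3(BJ)/def2-SVP to B3LYP/6-31G(d)//B3LYP-D3(BJ)/def2-SVP, in electronic energy in the gas phase, raises the barrier, counted from the separated molecules, by 5.3 kcal/mol.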